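The bonds to look for in `COC[C:9]1=[C:4](C(=O)OC)[C:10](=[O:3])[C:7](=[O:2])[O:8]1>>COC[C:9]([C:4](C(=O)OC)=[C:10]=[O:3])=[O:8].[C-:7]#[O+:2]` are the two that go, O8-C7 and C7-C10, and the ones that change around them.

As drawn, from left to right, this step is a loss of carbon monoxide from a furan-2,3-dione to an alpha-oxoketene.

Take the starting material atom by atom. It is a five-membered ring of four carbons and one oxygen: C9, C4, C10, C7 and O8, closed by the bond from O8 to C9. C9 and C4 share the one carbon-carbon double bond of the ring. C10 carries O3 as a ketone carbonyl. C7 carries O2 as a carbonyl as well, and C7 is also bonded to the ring oxygen O8, so this end of the ring is a lactone. The two carbonyl carbons C10 and C7 stand side by side, joined by C7-C10.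

Now the groups. C9 bears a methoxymethyl group, attached through its methylene carbon, and it is bonded to the ring oxygen O8 as well. C4 bears a methyl ester group and stands next to the ketone carbon C10. C10 and C7 carry no substituent beyond their carbonyl oxygens.

C7 is the one atom that loses both of its ring bonds. Pull it out with O2 and what leaves is carbon monoxide, `[C-:7]#[O+:2]`. C7-O2 is drawn double in the ring and triple in that small product. No bond forms between atoms that were apart. The other four ring atoms stay linked as an open chain, O8, C9, C4 and C10, with O3 on its end, and that chain is the larger product, `COCC(=O)C(=C=O)C(=O)OC`.

Along this chain, O8-C9 rises to a double bond, and O8 becomes the oxygen of a ketone at C9. C4-C9 drops to a single bond. C10-C4 rises to a double bond. C10 ends up with double bonds to both C4 and O3, and C10-O3 is drawn double on both sides. All five ring atoms take part, and so do the two carbonyl oxygens O2 and O3. The ester and methoxymethyl groups keep all their own bonds as drawn, the first on C4 and the second on C9.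

Energies are electronic, at B3LYP-D3(BJ)/def2-SVP in the gas phase, counted from the minimum at the reactant end of the path; how far a bond has come means the share made of its change in Wiberg bond order between the path's two ends.

This step's barrier is 25.8 kcal/mol and its reaction energy +14.3 kcal/mol.

The saddle point in numbers: O8-C7 2.09 Å (bond order 0.23) and C7-C10 2.13 Å (bond order 0.32).

At the saddle point the two breaking bonds have come 70% of their way on the mean; its class, 158 steps computed alike, has a median of 69%, with eight of ten from 65% to 74%: this step lies inside that span.

Cut in two at their median reaction energy, +18.8 kcal/mol, these steps part so: the less uphill half has its saddle points at a median of 67%, the other half at 72%: in this class the bonds have come less far at the saddle points of the less uphill steps; this step is of the less uphill half.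

Three classes, computed alike and ordered by their median reaction energies, each with that median and, behind it, the median of how far the bonds have come at its saddle points: a 1,3-dipolar cycloaddition of a sulfine (a thiocarbonyl oxide) to an alkyne, 405 steps: -57.5 kcal/mol, 30%; a rearrangement of an isocyanide to a nitrile, 195 steps: -19.3 kcal/mol, 61%; this step's class, 158 steps: +18.8 kcal/mol, 69%.

Of every 100 steps of this step's class 78 have the bond in O8-C7's place further along at the saddle point, 0 the one in C7-C10's place, and in 22 the two are level or no call can be made; for this step no call can be made.

On a next step of this step's class allow for 5 points to either side of the class's median: eight of ten or more of its steps lie within that; less far the less uphill that next step is. At the more reliable ωB97M-V/def2-TZVP the median reaction energy for the 1,3-dipolar cycloaddition of a sulfine to an alkyne would be about -50 kcal/mol in place of -57.5 kcal/mol.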